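Study notes, one step. What the forecaster could see: the structures, the bonds that change, the level, the medium and what was asked. What it could not see: any number from the calculation.

The reaction as drawn: `C(c1c(N([C:2]([O:5][C:4](C)([CH3:1])C)=[O:8])C(C)(C)C)n2ccncc2n1)c1ccccc1>>[CH2:1]=[C:4](C)C.c1cc(Cc2nc3n(c2N(C(C)(C)C)[C:2](=[O:5])[OH:8])ccnc3)ccc1`

In kind, the step is a loss of isobutene from a tert-butyl carbamate.

In the reactant, C2 is the carbonyl carbon. It bears O8 by a double bond, O5 by a single bond, and a nitrogen. O5 links C2 to C4, a carbon with three methyl groups, and C1 is one of those methyl carbons, holding H1. The nitrogen also carries a tert-butyl group and a fused pair of rings, one five-membered and one six-membered, and that ring system bears a benzyl group. Between reactant and products, O8-H1 forms, C4-O5 and C1-H1 break, C2-O8 falls to a single bond, and O5-C2 and C4-C1 each rise to a double bond.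

The forecaster pictured a single cyclic elimination in which O8 would pull H1 from C1 and C4-O5 would break. The forecaster reasoned that the tertiary carbon C4 can carry substantial positive charge. It expected C4-O5 to stretch strongly at the transition state, toward a tight ion pair of tert-butyl cation and carbamate anion. The proton should sit roughly central between C1 and O8. The forecaster reasoned that the basic carbamate oxygen would pull it somewhat closer to O8.

For the barrier, the forecaster thought that donation from nitrogen would make O8 more basic and would favour the elimination. It thought that the groups on nitrogen would twist the lone pair partly out of conjugation and would weaken that donation. The forecaster expected these effects to oppose each other. The forecaster reasoned that the gas phase would give separated charge little support, and it expected the barrier to remain demanding.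

Now the calculation, beginning with the bonds at the transition state. GFN2-xTB yielded the bond orders, of Wiberg's kind. The saddle point shows O8-H1 with a bond order of 0.31 in the transition state, C1-H1 with a bond order of 0.51 and C4-O5 with a bond order of 0.18. The same picture gives C2-O8 with a bond order of 1.33, O5-C2 with a bond order of 1.45 and C4-C1 with a bond order of 1.38.

Distances next. For the carbon-oxygen bond that breaks, the reactant has C4-O5 of length 1.46 Å at the reactant end, and the transition state has C4-O5 of length 2.20 Å at the transition state. The forecast of 2.30 Å for C4-O5 came out 0.10 Å too long.

At C1, the reactant has a C1-H1 separation of 1.09 Å at the reactant end of the path, and the transition state has a C1-H1 separation of 1.27 Å at the saddle. At O8, the product has O8-H1 at 0.98 Å at the path's end, and the transition state has O8-H1 at 1.38 Å at the transition state. The forecast of 1.28 Å for O8-H1 came out 0.10 Å too short. The guess that the proton would sit closer to O8 did not hold, as it lies closer to C1 at the saddle.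

Energies close these notes. Behind geometries and energies stands OrbMol v2, a neural network potential. The potential stands in for ωB97M-V with def2-TZVPD. Electronic energies were corrected by a small network taught on like steps at the potential's target DFT level. Barriers count from the starting minimum, as gas-phase electronic energy. For the overall step, the computation finds an energy of reaction of 15.1 kcal/mol, between the minima at either end, the products lying together as one complex. The climb to the transition state comes out as an activation barrier of 42.6 kcal/mol. The blind forecast of 37.0 kcal/mol for the barrier turned out 5.6 kcal/mol too low. The barrier rests on a single starting conformer. Zero-point energy is left out of the electronic energies, while a hydrogen moves in this step.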